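`N#CC[N:1]=[N+:6]=[N-:8].CS(=O)(=O)[C:7](C)=[CH2:3]`

Which bonds have to be made and broken among N1, N6, N8, C3 and C7? The reaction as drawn is `N#CC[N:1]=[N+:6]=[N-:8].CS(=O)(=O)[C:7](C)=[CH2:3]>>CS(=O)(=O)[C@:7]1(C)[N:8]=[N:6][N:1](CC#N)[CH2:3]1`.

The step drawn here, read from left to right, is a 1,3-dipolar cycloaddition of an azide to an alkene.

Which molecule brings which atoms? The azide `N#CC[N:1]=[N+:6]=[N-:8]` brings a chain of three nitrogens, N1, N6 and N8. N1 carries the cyanomethyl group, a methylene joined to a cyano group. N6 is drawn with the positive formal charge, and N8, at the end of the chain, with the negative one. The alkene `[CH2:3]=[C:7](C)S(C)(=O)=O` brings the double bond C3-C7. C3 is a terminal methylene with two hydrogens. C7 bears a methyl group and a methylsulfonyl group, whose sulfur also holds two oxygens and a second methyl group.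

Which bonds are made? There are two. N1-C3 forms, joining the nitrogen with the cyanomethyl group to the methylene end of the alkene. N8-C7 forms, joining the terminal nitrogen of the azide to the carbon with the methylsulfonyl group.

What becomes of the old multiple bonds? N1-N6 drops to a single bond, and C3-C7 drops to a single bond. N6-N8 is drawn as a double bond on both sides of the arrow. The product holds every atom of both reactants.

What is new in the product `C[C@:7]1(S(C)(=O)=O)[CH2:3][N:1](CC#N)[N:6]=[N:8]1`? It has a five-membered ring of three nitrogens and two carbons, running C7, N8, N6, N1, C3. The formal charges of the azide are gone. N1 now bears the cyanomethyl group, N6 and C3. C7 now bears the methyl group, the methylsulfonyl group, N8 and C3, and it is drawn as a stereocentre.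

The geometries come from B3LYP-D3(BJ)/def2-SVP; the barriers, electronic energies in the gas phase, count from the separated molecules. At B3LYP-D3(BJ)/def2-SVP this step's barrier is 10.1 kcal/mol, at B3LYP-D3(BJ)/def2-TZVP 15.5 kcal/mol: a move by +5.4 kcal/mol. That move has a median of +4.2 kcal/mol in its class (443 steps computed alike) and runs from +3.4 kcal/mol to +5.3 kcal/mol in eight of ten: this step lies over the upper end of that span. Add the class's median to a barrier at B3LYP-D3(BJ)/def2-SVP: in eight of ten or more of these steps the sum lay within 1.1 kcal/mol of the barrier at B3LYP-D3(BJ)/def2-TZVP; on a next step of the class allow for as much. Tried on this step: 14.3 kcal/mol expected, 15.5 kcal/mol found at B3LYP-D3(BJ)/def2-TZVP: off by 1.2 kcal/mol, outside the allowance.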